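In `C[C@:2]1(C2OCCO2)[CH2:5][N:9]1[N:4]=O>>C[C:2](C1OCCO1)=[CH2:5].O=[N+:4]=[N-:9]`, which of the two ring bonds at N9 gives way first? The step drawn here, read from left to right, is a cheletropic loss of nitrous oxide from an N-nitrosoaziridine.

Begin with the drawing. The reactant contains a three-membered ring of two carbons and one nitrogen. Its atoms are C2, C5 and N9. Beside a methyl group, the reactant carries a five-membered ring holding two oxygens. Both groups stand on C2, while C5 is a methylene end with two hydrogens. N9 carries the nitroso group through N4, and the oxygen stays on N4 on both sides of the arrow. C2-N9 breaks and C5-N9 breaks. C2-C5 rises to a double bond, and N9-N4 rises to a double bond. In the product chain, N4 stands in the middle with a formal positive charge, and N9 stands at the end with a formal negative charge. The five-membered ring is drawn alike on both sides.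

The two carbons that part from N9 are thus unlike, and the drawing leaves three matters open. Does the path stop at an intermediate? How far has each bond gone at the saddle point? What happens to the charge on N9?

Take the intermediate to begin with: the path has a single stage. The optimised reactant has C2-N9 measuring 1.45 Å at the reactant end of the path and C5-N9 measuring 1.44 Å. Next come 2.00 Å for C2-N9 and 1.59 Å for C5-N9 at the transition state.

Length is one measure of a bond, and bond order is another. By bond order is meant the Wiberg bond order in the IAO basis, by charge the IAO charge, at B3LYP-D3(BJ)/def2-SVP. The bond order of C2-N9 at the transition state, 0.41, is smaller than that of C5-N9, 0.75. C2-N9 has made 56% of its change in bond order at the transition state, while C5-N9 has made 21% of its change in bond order. As for the sequence, along the path C2-N9 changes before C5-N9. Does the motion across the saddle point tell the same story about the two bonds? Of the stretching of the two breaking bonds in the imaginary mode, C2-N9 makes up 76%.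

What of the two bonds that gain order? The saddle point has a bond order of 1.18 for C2-C5 at the transition state and a bond order of 1.48 for N9-N4.

Does N9 take up electrons as the carbons part from it? The calculation places -0.13 e on N9 at the reactant end of the path and -0.25 e on N9 at the transition state.

Where between reactant and product does this structure stand? The transition state is early.

That leaves the energy, and two things remain to be known: the height of the climb and the place where the step ends. Here the level is ωB97M-V/def2-TZVP//B3LYP-D3(BJ)/def2-SVP in the gas phase, energies are told in electronic energy and a barrier is measured from the reactant at its lowest located minimum, save where something else is named. The climb comes out as a barrier that comes to 26.9 kcal/mol above the reactant at its lowest located minimum, in electronic energy at ωB97M-V/def2-TZVP//B3LYP-D3(BJ)/def2-SVP in the gas phase. The step closes with a reaction energy that comes to -22.2 kcal/mol between the separate, relaxed molecules of the two sides, in electronic energy at ωB97M-V/def2-TZVP//B3LYP-D3(BJ)/def2-SVP in the gas phase.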